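Here is the step: `C1COC([C:8]([CH:3]=[CH2:5])=[N+:2]=[N-:9])O1>>C1COC([C:8]2=[CH:3][CH2:5][N:9]=[N:2]2)O1`. The forecaster thought first of N9 bending back onto C5 to shut the open chain. As drawn, from left to right, this step is a 1,5-electrocyclisation of a vinyldiazo compound to a 3H-pyrazole.

I read the drawing before anything else. C8 is the hub. It carries the diazo group, N2 and then N9. It carries the vinyl group, C3 and then C5. It also carries a saturated ring with two oxygens. That ring is drawn the same on both sides, and no hydrogen moves. So the chain to watch is C5, C3, C8, N2, N9. C5-N9 forms. C3-C8 rises to a double bond. C5-C3 drops to a single bond, and so does C8-N2. N2-N9 is drawn double on both sides. The product holds a new five-membered ring. I commit to that reading.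

Now the forecaster's road to a barrier. The forecaster pictured one cyclic transition state with no other bond broken. It reasoned that the climb would cost rotation and bending to bring N9 near C5. It expected part of the conjugation of the vinyl diazo system to be lost on the way. Against that, the forecaster argued that a strong carbon-nitrogen bond would form and a high-energy diazo unit would go. The forecaster concluded that the closure should release a good deal of energy. The cyclic acetal group on C8 should matter only slightly, perhaps nudging the barrier upward, and C5 should be an open target. The forecaster inferred a figure for the barrier from all this. It also expected an early saddle point with the ring only partly pinched shut. Bond alternation there should still be mostly that of the reactant. The forecaster guessed a length for C5-N9 at that point too.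

I turn to the energies. The level is ωB97M-V/def2-TZVP//B3LYP-D3(BJ)/def2-SVP in the gas phase and the energies are given in electronic energy, unless something else is named; a barrier is counted from the reactant at its lowest located minimum. Between the two ends of the step, the calculation gives a reaction energy of -13.7 kcal/mol in electronic energy between the separate, relaxed molecules of the two sides at ωB97M-V/def2-TZVP//B3LYP-D3(BJ)/def2-SVP in the gas phase. The path runs in one stage.

How high is the climb? I begin with a barrier of 26.6 kcal/mol in electronic energy above the reactant at its lowest located minimum at B3LYP-D3(BJ)/def2-SVP in the gas phase. I hold that number and try the surroundings. Going from the gas phase to a conductor-like polarizable continuum model of toluene at B3LYP-D3(BJ)/def2-SVP, in electronic energy, moves the barrier, counted from the reactant at its lowest located minimum, by 0.4 kcal/mol, which counts as about the same. A second try now. Going from the gas phase to a conductor-like polarizable continuum model of acetonitrile at B3LYP-D3(BJ)/def2-SVP, in electronic energy, moves the barrier, counted from the reactant at its lowest located minimum, by 0.8 kcal/mol, which counts as about the same. And a third. Going from the gas phase to the SMD (solvation model based on density) continuum model of acetonitrile at B3LYP-D3(BJ)/def2-SVP, in electronic energy, lowers the barrier, counted from the reactant at its lowest located minimum, by 1.5 kcal/mol.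

Back to the bare molecule, and on to other functionals. One of them yields a barrier of 26.7 kcal/mol in electronic energy above the reactant at its lowest located minimum at PBE0-D3(BJ)/def2-SVP//B3LYP-D3(BJ)/def2-SVP in the gas phase. Another yields a barrier of 26.7 kcal/mol in electronic energy above the reactant at its lowest located minimum at ωB97X-D/6-311+G(d,p)//B3LYP-D3(BJ)/def2-SVP in the gas phase. I also try the wider basis and note a barrier of 25.8 kcal/mol in electronic energy above the reactant at its lowest located minimum at B3LYP-D3(BJ)/def2-TZVP//B3LYP-D3(BJ)/def2-SVP in the gas phase. The value I commit to is a barrier of 25.9 kcal/mol in electronic energy above the reactant at its lowest located minimum at ωB97M-V/def2-TZVP//B3LYP-D3(BJ)/def2-SVP in the gas phase. The blind forecast of 17.0 kcal/mol for the barrier in electronic energy above the reactant at its lowest located minimum at ωB97M-V/def2-TZVP//B3LYP-D3(BJ)/def2-SVP in the gas phase lies 8.9 kcal/mol under the calculated value.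

Now the saddle point itself. What does it look like? By bond order is meant the Wiberg bond order in the IAO basis, by charge the IAO charge, at B3LYP-D3(BJ)/def2-SVP. The structure is a true saddle, with a single imaginary frequency of 513i cm-1. Where does the new bond stand? The optimised structure has C5-N9 at 2.21 Å at the transition state. The forecast of 2.20 Å for C5-N9 is 0.01 Å shorter than the calculated value and counts as a hit. The closed ring then has C5-N9 at 1.47 Å at the product end of the path.

Next I go through the bonds one by one. The saddle point shows a C5-N9 bond order of 0.45 at the transition state, a C3-C8 bond order of 1.43 and a C5-C3 bond order of 1.44. These carbon-carbon bonds keep less of the reactant's alternation than the forecaster expected. The fourth value is an N2-N9 bond order of 2.12.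

I check the two atoms that join. One of them holds -0.33 e on C5 at the reactant end of the path and -0.34 e on C5 at the transition state. Its partner holds -0.12 e on N9 at the reactant end of the path and -0.09 e on N9 at the transition state.

One question remains: how far along the path is this point? C5-N9 has covered 40% of the way to its product bond order. The blind forecast that the transition state would be early holds: the saddle point is early.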